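Six atoms make up the ring in which the bonds change at the saddle point of this step: `COC/[CH:5]=[CH:1]/[CH:8]=[CH:3]/C.FC(F)C[CH:4]=[O:9]>>COC[C@@H:5]1[CH:1]=[CH:8][C@H:3](C)[O:9][C@H:4]1CC(F)F`. The calculation's saddle point is exo. Walk round the ring from the drawn structures. C5, C1, C8 and C3 come from the diene chain, which carries the methoxymethyl group on C5 and the methyl group on C3. C4 and O9 come from the aldehyde, whose C4 carries the difluoroethyl group.

What has to change? C5-C4 forms and C3-O9 forms. C4-O9 drops to a single bond. C1-C8 rises to a double bond, while C5-C1 and C8-C3 each drop to a single bond. The product is a six-membered ring holding one oxygen atom. As drawn, from left to right, this step is a hetero-Diels-Alder reaction of a diene with a heterodienophile.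

A sceptic's next question concerns the origin of the structures, since a barrier always belongs to some level. The saddle point and the minima on both sides were optimised at B3LYP-D3(BJ)/def2-SVP, and every other level here is a single point on those geometries. Two things stay open. How high is the barrier at each level? How far does each of those barriers stand from the one at the geometry's own level?

Before any energy, one convention: unless the sentence names something else, read every energy as electronic energy at B3LYP-D3(BJ)/def2-SVP in the gas phase and every barrier as measured from the separated molecules. The starting number for this step is a 14.4 kcal/mol barrier at B3LYP-D3(BJ)/def2-SVP in the gas phase, in electronic energy, above the separated molecules. What do the same structures give with another functional and another basis set? The first single point has a 19.2 kcal/mol barrier at PBE0-D3(BJ)/def2-TZVP//B3LYP-D3(BJ)/def2-SVP in the gas phase, in electronic energy, above the separated molecules. And with a third functional, on the basis set of the optimisation? That single point has an 18.1 kcal/mol barrier at ωB97X-D/def2-SVP//B3LYP-D3(BJ)/def2-SVP in the gas phase, in electronic energy, above the separated molecules. What happens when this third functional is paired with the basis set of the first single point? The remaining calculation has a 24.3 kcal/mol barrier at ωB97X-D/def2-TZVP//B3LYP-D3(BJ)/def2-SVP in the gas phase, in electronic energy, above the separated molecules.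

Now the reaction energies, which ask a separate question: how far apart do the two ends of the step lie at each level? The starting number here is a -29.5 kcal/mol reaction energy at B3LYP-D3(BJ)/def2-SVP in the gas phase, in electronic energy, between the separate, relaxed molecules of the two sides. Next comes a -29.3 kcal/mol reaction energy at PBE0-D3(BJ)/def2-TZVP//B3LYP-D3(BJ)/def2-SVP in the gas phase, in electronic energy, between the separate, relaxed molecules of the two sides. The third entry is a -35.1 kcal/mol reaction energy at ωB97X-D/def2-SVP//B3LYP-D3(BJ)/def2-SVP in the gas phase, in electronic energy, between the separate, relaxed molecules of the two sides. The fourth is a -26.7 kcal/mol reaction energy at ωB97X-D/def2-TZVP//B3LYP-D3(BJ)/def2-SVP in the gas phase, in electronic energy, between the separate, relaxed molecules of the two sides.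

Back to the saddle point, and to the second open question, with the levels taken in the same order. For the first single point, from B3LYP-D3(BJ)/def2-SVP to PBE0-D3(BJ)/def2-TZVP//B3LYP-D3(BJ)/def2-SVP the barrier, counted from the separated molecules, rises by 4.8 kcal/mol; both barriers are in electronic energy in the gas phase. For the second, from B3LYP-D3(BJ)/def2-SVP to ωB97X-D/def2-SVP//B3LYP-D3(BJ)/def2-SVP the barrier, counted from the separated molecules, rises by 3.7 kcal/mol; both barriers are in electronic energy in the gas phase. For the third, from B3LYP-D3(BJ)/def2-SVP to ωB97X-D/def2-TZVP//B3LYP-D3(BJ)/def2-SVP the barrier, counted from the separated molecules, rises by 9.9 kcal/mol; both barriers are in electronic energy in the gas phase.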